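The groups beside the reacting atoms can be read straight off the drawing, `CC(=O)c1ccc([C:5]#[N+:10][N-:7][CH:2]=[C:1](C)[CH3:8])cc1>>CC(=O)c1ccc(/[CH:5]=[N:10]/[N:7]=[CH:2]\[C:1](C)=[CH2:8])cc1`. The nitrile carbon C5 bears an aryl ring with an acetyl group para to it, and the methyl carbon C8, which holds H8, stands on C1 beside a second methyl group.

The step drawn here, read from left to right, is a [1,6] shift of hydrogen from a methyl group, cis to the dipole on the far carbon of the vinyl group, to the nitrile carbon of an N-vinyl nitrile imine, giving an azine. This shift is one of two rival steps of this nitrile imine, and this calculation does not show it to beat the other, ring closure to a 4H-pyrazole.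

The left-hand molecule, `CC(=O)c1ccc([C:5]#[N+:10][N-:7][CH:2]=[C:1](C)[CH3:8])cc1`, is the nitrile imine: a chain of C5, N10 and N7, with N10-C5 drawn as a triple bond, a formal plus charge on N10 and a formal minus charge on N7. N7 carries the vinyl unit, with C2 double-bonded to C1. The right-hand molecule, `[CH2:8]=[C:1](C)/[CH:2]=[N:7]\[N:10]=[CH:5]\c1ccc(C(C)=O)cc1`, is the azine, drawn with no formal charge on any atom. One bond is new on the product side, H8-C5, and one is gone, H8-C8. H8 starts as one of three hydrogens on C8 and ends as the single hydrogen on C5. C8-C1 rises to a double bond, which leaves C8 as a methylene end, and C1-C2 drops to a single bond. C2-N7 rises to a double bond. N10-C5 is drawn triple on the left and double on the right. As drawn, the aryl ring stands trans to N7 across N10-C5, and C1 stands cis to N10 across C2-N7.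

Both reaction energies are taken between the reactant and the product, each at its lowest located minimum, the reactant side's energy being taken off the product side's; energies, geometries and harmonic frequencies alike come from B3LYP-D3(BJ)/def2-SVP, gas phase; the class is one in which one molecule becomes another. The correction of this step is +1.0 kcal/mol: its reaction energy is -19.2 kcal/mol in electronic energy and -18.2 kcal/mol with zero-point energy. Every vibration keeps some energy even at absolute zero, its zero-point energy, and the correction is the change of that energy; the number of molecules stays the same, so no free motion is traded for vibration: the correction comes from vibrations that have grown stiffer or softer. Whatever the class, over 17,607 computed steps in which one molecule becomes another, the largest with 26 non-hydrogen atoms, 0.0 kcal/mol is the median correction, and from -0.9 kcal/mol to +1.9 kcal/mol lie four in five; a step of an unknown class can go by the rule by the count of molecules: its electronic reaction energy alone, with a margin of 1.9 kcal/mol. Narrowed to this class (99 counted steps) the median correction is +0.7 kcal/mol and four in five fall between +0.3 kcal/mol and +1.0 kcal/mol; the step told here stands at the upper end of that range. For a further step of the class: add 0.7 kcal/mol to its electronic reaction energy to obtain the one with zero-point energy; margin 0.4 kcal/mol, and at least four in five of the counted corrections lie that near the median; a margin here is on the correction alone, not on the reaction energy's own accuracy; the class's margin, 0.4 kcal/mol, is more than half of its median correction's 0.7 kcal/mol: the class's rule tells the sign of the correction rather than its size. This step by the count of molecules: -19.2 kcal/mol unchanged, against -18.2 kcal/mol from the calculation, a gap of 1.0 kcal/mol, inside the count's margin of 1.9 kcal/mol. By the class's rule the estimate is -19.2 kcal/mol plus 0.7 kcal/mol, or -18.5 kcal/mol: a gap of 0.3 kcal/mol to the computed -18.2 kcal/mol, inside that rule's margin of 0.4 kcal/mol; on this step the class's rule is the closer of the two. With the geometries unchanged, a better level, ωB97M-V/def2-TZVP, gives this step an electronic reaction energy of -26.4 kcal/mol.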